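Notes to self on `CO[c:7]1[cH:4][cH:5]o[cH:3]1.C[CH:2]=[O:9]>>CO[C:7]1=[CH:4][C@@H:5]2O[C@H:3]1[C@@H:2](C)[O:9]2`. Start from what is drawn. The five-membered ring `CO[c:7]1[cH:4][cH:5]o[cH:3]1` has its ring oxygen between C3 and C5, and the methoxy group sits on C7, next to C3. The partner `C[CH:2]=[O:9]` is a carbonyl group, C2 and O9, with a methyl group on C2. C3-C2 forms and C5-O9 forms. C2-O9 drops to a single bond, and C7-C4 rises to a double bond that still carries the methoxy group. The reacting atoms make a ring of six at the transition state, and its shape is exo. The product is `COC1=C[C@@H]2O[C@H]1[C@@H](C)O2`, a bicycle with two oxygen bridges.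

Before any numbers, the blind estimate. The forecaster reasoned that the methoxy group pushes electron density onto C3 and that this should ease the attack on C2. It also thought that a carbonyl group is a reluctant partner for such a ring closure, and that the five-membered ring would have to give up its cyclic stabilisation. The barrier was therefore expected to stay above that of an all-carbon case. For the reaction energy, the forecaster argued that two new single bonds should outweigh the two lost pi bonds. It expected the cost of the bicyclic frame to eat into that, with some return from the new enol ether.

Convention for what comes next: the level is ωB97M-V/def2-TZVP//B3LYP-D3(BJ)/def2-SVP in the gas phase and the energies are given in electronic energy, unless something else is named; a barrier is counted from the separated molecules. For this saddle point the calculation gives a barrier of 20.9 kcal/mol in electronic energy above the separated molecules at ωB97M-V/def2-TZVP//B3LYP-D3(BJ)/def2-SVP in the gas phase. On the height of the step, the blind forecast of 27.0 kcal/mol for the barrier in electronic energy above the separated molecules at ωB97M-V/def2-TZVP//B3LYP-D3(BJ)/def2-SVP in the gas phase came out 6.1 kcal/mol too high. Across the step, the two sides are linked by a reaction energy in electronic energy between the separate, relaxed molecules of the two sides at ωB97M-V/def2-TZVP//B3LYP-D3(BJ)/def2-SVP in the gas phase that comes to -4.1 kcal/mol. The blind forecast of -7.0 kcal/mol for the reaction energy in electronic energy between the separate, relaxed molecules of the two sides at ωB97M-V/def2-TZVP//B3LYP-D3(BJ)/def2-SVP in the gas phase came out 2.9 kcal/mol too low.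

Now the same geometries at the other levels: the barrier in electronic energy above the separated molecules in the gas phase, always with the saddle point and the minima on both sides as optimised at B3LYP-D3(BJ)/def2-SVP, comes to 19.4 kcal/mol at B3LYP-D3(BJ)/def2-SVP, 15.7 kcal/mol at PBE0-D3(BJ)/def2-SVP, 20.6 kcal/mol at ωB97X-D/def2-SVP and 20.9 kcal/mol at ωB97M-V/def2-TZVP. Against the geometry's own level, in electronic energy in the gas phase, the change from B3LYP-D3(BJ)/def2-SVP to PBE0-D3(BJ)/def2-SVP//B3LYP-D3(BJ)/def2-SVP lowers the barrier, counted from the separated molecules, by 3.7 kcal/mol. For the other small-basis functional, in electronic energy in the gas phase, the change from B3LYP-D3(BJ)/def2-SVP to ωB97X-D/def2-SVP//B3LYP-D3(BJ)/def2-SVP raises the barrier, counted from the separated molecules, by 1.2 kcal/mol.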